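Which bonds have to be made and broken here? Look at the reaction as drawn: `O=C1CC[N+:2](=[CH2:1])[N-:8]1.O=C[CH:6]=[CH2:4]>>O=C[C@@H:6]1[CH2:1][N:2]2CCC(=O)[N:8]2[CH2:4]1`. The step drawn here, read from left to right, is a 1,3-dipolar cycloaddition of an azomethine imine to an alkene. Two bonds form, C1-C6 and N8-C4. And what of the double bonds at those atoms? C1-N2 drops to a single bond, and C6-C4 drops to a single bond. Now take each molecule in turn. You start from `[CH2:1]=[N+:2]1CCC(=O)[N-:8]1`, a five-membered ring built from N2, N8, a carbonyl carbon and two methylene carbons. N2 carries the positive formal charge and a double bond to C1, a methylene carbon outside the ring. N8 carries the negative formal charge and is bonded to the carbonyl carbon. What does its partner `[CH2:4]=[CH:6]C=O` bring? A carbon-carbon double bond between C6 and C4, with a formyl group and a hydrogen on C6 and two hydrogens on C4. And what is new in the product `O=C[C@@H:6]1[CH2:1][N:2]2CCC(=O)[N:8]2[CH2:4]1`? A second five-membered ring, made of C1, C6, C4, N8 and N2, which shares N2 and N8 with the old ring. The formal charges are gone, and C6, with its formyl group and hydrogen, is now a stereocentre between C1 and C4. On geometries from B3LYP-D3(BJ)/def2-SVP throughout: electronic energies in the gas phase, with barriers from the separated molecules. The transition state computed for this step is the exo one. This step's barrier is 9.8 kcal/mol at B3LYP/def2-SVP and 2.0 kcal/mol at B3LYP-D3(BJ)/def2-SVP: it moves by -7.8 kcal/mol. In its class 339 steps are computed alike, median move -9.6 kcal/mol; between -10.8 kcal/mol and -8.3 kcal/mol fall eight of ten moves: this step lies over the upper end of that span. With the median of the class added, the barrier at B3LYP/def2-SVP met the one at B3LYP-D3(BJ)/def2-SVP within 1.3 kcal/mol in eight of ten or more of the counted steps; the same sum and allowance serve for a next step computed alike. With no median added, this step's two barriers, 9.8 kcal/mol and 2.0 kcal/mol, are 7.8 kcal/mol apart; with the median added the sum reads 0.2 kcal/mol and misses by 1.8 kcal/mol: outside the allowance. This step belongs to the 339 steps counted.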